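`[N-:3]=[N+:7]=[O:8].COc1ccc([C:1]#[CH:4])cc1>>COc1ccc(-[c:1]2[o:8][n:7][n:3][cH:4]2)cc1`

`[N-:3]=[N+:7]=[O:8].c1cncc([C:1]#[CH:4])c1>>c1cncc(-[c:1]2[o:8][n:7][n:3][cH:4]2)c1`

One class holds both reactions shown: taken from left to right as drawn, either one is a 1,3-dipolar cycloaddition of nitrous oxide to an alkyne.

Same in both the 4-methoxyphenyl member and the 3-pyridyl member: the left-hand side holds nitrous oxide, the chain N3-N7-O8, with the negative formal charge on N3 and the positive one on N7, plus a terminal alkyne, C1 triple-bonded to C4, with hydrogen on C4. The right-hand side is one uncharged molecule in each case, with a five-membered ring running C1, O8, N7, N3, C4. New bonds on the right: O8-C1 and N3-C4, which close that ring. No pair of bonded atoms comes apart, but C1-C4 stops being a triple bond and becomes a ring bond, and O8-N7 and N7-N3, both drawn double on the left, become ring bonds as well. The one changed group is the one on C1. In the 4-methoxyphenyl member it is a benzene ring with a methoxy group across from the attachment point; in the 3-pyridyl member it is a pyridine ring whose nitrogen is two ring bonds from the attachment point. On the left that group stands on the alkyne carbon C1, an atom whose bonds change; on the right it stands on the ring carbon C1, bonded to O8 by the new bond.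

Two reaction energies within 1.0 kcal/mol of each other are too close to call; otherwise the more negative one is named as the lower; structures are not part of the comparison: reactants and products are those optimised at B3LYP-D3(BJ)/def2-SVP for both levels; both reaction energies are defined alike: the difference between the separate, relaxed molecules of the two sides, with the left-hand side subtracted; only the level changes; the reaction energies stay electronic and in the gas phase.

At B3LYP-D3(BJ)/def2-SVP the reaction energy of the 4-methoxyphenyl member is -46.8 kcal/mol and that of the 3-pyridyl member -45.4 kcal/mol; the 4-methoxyphenyl member's reaction energy is the lower of the two, by 1.4 kcal/mol.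

At ωB97M-V/def2-TZVP, -46.8 kcal/mol is computed as the reaction energy of the 4-methoxyphenyl member, -45.8 kcal/mol as that of the 3-pyridyl member: a difference of 1.0 kcal/mol, too close to call.

Subtracting the 4-methoxyphenyl member's reaction energy from the 3-pyridyl member's gives the energy of a formal exchange: the 3-pyridyl member's reaction forwards, the 4-methoxyphenyl member's backwards.

As the level changes, the 4-methoxyphenyl member's reaction energy shifts by 0.0 kcal/mol, the 3-pyridyl member's by -0.4 kcal/mol; the difference reads +1.4 kcal/mol at B3LYP-D3(BJ)/def2-SVP and +1.0 kcal/mol at ωB97M-V/def2-TZVP and so changes by 0.4 kcal/mol.

For this class the count runs over 30 pairs, which draw on 31 reactions: by size, reaction energies shift by 0.4 kcal/mol in the median and differences change by 0.3 kcal/mol; eight in ten differences change by no more than 0.6 kcal/mol; a lower member can be named at B3LYP-D3(BJ)/def2-SVP in 13 pairs: at ωB97M-V/def2-TZVP the same member is lower in 11, the other in none, and the call is too close in 2; this pair is one of the pairs counted for the class.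

If a further pair from the class is to be judged, estimate the difference at ωB97M-V/def2-TZVP by the one at B3LYP-D3(BJ)/def2-SVP; eight times out of ten the two lie within 0.6 kcal/mol; in 11 of the 13 ranked pairs the lower member stays the same; for a single reaction energy the median shift is 0.4 kcal/mol: above a difference's 0.3 kcal/mol, yet under twice that; the 0.6 kcal/mol reflects how the differences scatter, not how accurate either level is.

Held against that rule, this pair's difference changes by 0.4 kcal/mol, within the rule's 0.6 kcal/mol; the 4-methoxyphenyl member lies lower at B3LYP-D3(BJ)/def2-SVP, while at ωB97M-V/def2-TZVP no lower member can be named.

How often such an estimate holds was counted on some computed cases of the class; for further cases it may hold less often.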